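`[CH:3]#[N+:6][S-:1].O=C(OCc1ccccc1)[CH:9]=[CH2:4]`

The bonds to be made are C3-C4 and S1-C9, two in all, in the reaction `[CH:3]#[N+:6][S-:1].O=C(OCc1ccccc1)[CH:9]=[CH2:4]>>O=C(OCc1ccccc1)[C@@H:9]1[S:1][N:6]=[CH:3][CH2:4]1`; the drawing shows no bond that breaks outright. In the left-hand partner, C3 carries one hydrogen and is drawn triple-bonded to N6. N6 bears a formal positive charge and also holds S1, which bears a formal negative charge. In the alkene, C4 is the terminal methylene carbon and C9 is the carbon that bears the benzyl ester group. Reading across the arrow, C3 is joined to C4 and S1 is joined to C9, so the chain of C3, N6 and S1 closes onto the two alkene carbons. C4-C9 drops to a single bond. C3-N6, drawn triple on the left, is drawn double on the right.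

The step drawn here, read from left to right, is a 1,3-dipolar cycloaddition of a nitrile sulfide to an alkene.

The product carries a five-membered ring of one sulfur, one nitrogen and three carbons, and the ester group stays outside that ring as a substituent. C9 is a stereocentre in the product, and the drawing gives one configuration of it.

For all that comes next, the level is B3LYP-D3(BJ)/def2-SVP in the gas phase and the energies are given in electronic energy, unless something else is named; a barrier is counted from the complex of the two partners. In this discussion, the charges are IAO charges and the bond orders are of Wiberg's kind, in the IAO basis.

Take the atoms C3 and C4, and then S1 and C9: 3% into the stretch of the path in which the bonds change, the electronic energy at B3LYP-D3(BJ)/def2-SVP in the gas phase stands at 4.8 kcal/mol above the complex of the two partners; C3-C4 is 2.66 Å long (bond order 0.07), S1-C9 is 3.09 Å long (0.06).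

Where along the path does the transition state lie? The transition state comes at 27% of the stretch of the path in which the bonds change, and judged by how far the bond changes have come, the transition state is early.

How do C3-C4 and S1-C9 stand at that point? 27% into the stretch of the path in which the bonds change, the electronic energy at B3LYP-D3(BJ)/def2-SVP in the gas phase stands at 8.1 kcal/mol above the complex of the two partners; C3-C4 is 2.23 Å long (bond order 0.28), S1-C9 is 2.91 Å long (0.18).

The shape of this transition state is s-trans, the non-reacting carbonyl group on C9 having its oxygen on the side of its bond to C9 away from the double bond C4-C9.

How high is this saddle point? The calculation gives an 8.1 kcal/mol barrier in electronic energy above the complex of the two partners at B3LYP-D3(BJ)/def2-SVP in the gas phase, and right beside it stands an 11.4 kcal/mol barrier in electronic energy above the complex of the two partners at ωB97M-V/def2-TZVP//B3LYP-D3(BJ)/def2-SVP in the gas phase.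

The path runs in one stage.

Beyond the transition state, what distances separate C3 from C4 and S1 from C9? 76% into the stretch of the path in which the bonds change, the electronic energy at B3LYP-D3(BJ)/def2-SVP in the gas phase stands at 18.0 kcal/mol below the complex of the two partners; C3-C4 is 1.55 Å long (bond order 0.95), S1-C9 is 2.44 Å long (0.67).

At 76% of that stretch the path is not yet at its end: the energy there lies 19.9 kcal/mol above the minimum at the product end of the path. The step carries a reaction energy of -37.9 kcal/mol in electronic energy between the minima at the two ends of the path at B3LYP-D3(BJ)/def2-SVP in the gas phase. B3LYP-D3(BJ)/def2-SVP puts this step's reaction energy too high: on the same geometries ωB97M-V/def2-TZVP gives -46.5 kcal/mol.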